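The forecaster thought first of a methyl shift between two neighbouring ring atoms. The structures as drawn say this much. In `C[c:3]1[n:2][cH:7][n:8]([CH3:9])[cH:1]1` the methyl carbon C9 is bonded to the ring nitrogen N8, and in `C[C:3]1=[N:2][CH:7]=[N:8][C@@H:1]1[CH3:9]` it is bonded to the adjacent ring carbon C1, which has become a tetrahedral centre. The ring has five members in both structures and stays closed. C9-N8 breaks and C9-C1 forms.

The forecaster reasoned that the migrating methyl would have to pass through a bridging arrangement, bound only in part to both N8 and C1. It reasoned that a single orbital on carbon would have to carry both partial bonds, and that the receiving carbon would offer neither a lone pair nor an empty orbital to help. The second methyl group, on C3, was expected to do little for the migration. The forecaster thought that N2 and C7 could give the bridged arrangement some delocalisation, but that this would not make the passage cheap. A very high barrier was therefore expected. On the geometry, the forecaster pictured the methyl roughly over the ring bond between N8 and C1, and it expected C9 to be closer to the nitrogen it leaves than to the carbon it reaches. The forecaster argued that the carbon-nitrogen bond is the shorter kind and that the new bond would not yet be made. The forecaster judged that the product would lie well above the reactant and that the cyclic stabilisation of the ring would be almost gone at the bridged structure, so the transition state should lie on the product side.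

Now to the optimised structures, beginning with the bond that is given up. The calculation has C9-N8 at 1.45 Å at the reactant end of the path, and the saddle point has C9-N8 at 1.91 Å at the transition state. The forecast of 1.92 Å for C9-N8 was 0.01 Å too long, which counts as a hit. The other arm of the bridge is the new bond, for which the saddle point shows C9-C1 at 1.97 Å; its final value is C9-C1 at 1.53 Å at the product end of the path. As for this distance, the blind forecast of 2.08 Å for C9-C1 at the transition state was 0.11 Å too long, which counts as a hit. The stationary point carries a single imaginary frequency of 822i cm-1, and in that motion C9-N8 makes up 60% of the stretching of the two forming and breaking bonds in the imaginary mode.

The height of the saddle point is the next question, and it needs a convention: energies are given in electronic energy at ωB97M-V/def2-TZVP//B3LYP-D3(BJ)/def2-SVP in the gas phase, unless something else is named, and a barrier is counted from the minimum at the reactant end of the path. Two other functionals were applied to the same geometries. They give a barrier in electronic energy above the minimum at the reactant end of the path at B3LYP-D3(BJ)/def2-SVP in the gas phase that comes to 69.3 kcal/mol. The second of them yields a barrier in electronic energy above the minimum at the reactant end of the path at M06-2X/def2-TZVP//B3LYP-D3(BJ)/def2-SVP in the gas phase that comes to 66.6 kcal/mol. The reference value is a barrier in electronic energy above the minimum at the reactant end of the path at ωB97M-V/def2-TZVP//B3LYP-D3(BJ)/def2-SVP in the gas phase that comes to 65.9 kcal/mol. The blind forecast of 68.0 kcal/mol for the barrier in electronic energy above the minimum at the reactant end of the path at ωB97M-V/def2-TZVP//B3LYP-D3(BJ)/def2-SVP in the gas phase was 2.1 kcal/mol too high.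

What remains is where on the path the saddle point stands, and that is read from the electronic structure; the bond orders are of Wiberg's kind, in the IAO basis and the charges are IAO charges, at B3LYP-D3(BJ)/def2-SVP. The bridging carbon shows a bond order of 0.46 for C9-N8 at the transition state and a bond order of 0.44 for C9-C1. Expressed as progress, C9-N8 has covered 55% of the way to its product bond order, and C9-C1 has covered 44% of the way to its product bond order. Around the ring, the calculation finds a bond order of 1.39 for N8-C7 and a bond order of 1.35 for C3-C1. The two remaining ring bonds on the list have a bond order of 1.41 for N2-C3 and a bond order of 1.43 for C7-N2. The charge on the nitrogen can be followed through N8 with a charge of -0.08 e at the reactant end of the path and N8 with a charge of -0.27 e at the transition state. The whole set of changes has a synchronicity of 0.90 at the transition state, and the path runs in one stage. For the pair of bonds to C9, the two forming and breaking bonds have made 49% of their change in bond order on average at the transition state. On the position of the saddle point, the blind forecast that the transition state would be late does not hold: this is a central transition state.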